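Give a forecaster this step and it can see the structures, which atom carries what, and which bonds change; it cannot see a single number from the calculation. The step as drawn is `CO[B:8](OC)[CH2:9]/[CH:7]=[CH:6]/Cl.FC(F)C[CH:2]=[O:4]>>CO[B:8](OC)[O:4][C@@H:2](CC(F)F)[C@@H:6](Cl)[CH:7]=[CH2:9]`. As drawn, from left to right, this step is an allylboration of an aldehyde. Partner A is `CO[B:8]([CH2:9]/[CH:7]=[CH:6]/Cl)OC`, which bears C6, C7, B8 and C9, and partner B is `[O:4]=[CH:2]CC(F)F`, which bears C2 and O4.

Start with the drawing. In partner A, B8 carries two methoxy groups as well as C9, C7 stands between C9 and C6, and C6 carries a chlorine. Partner B is an aldehyde with a difluoroethyl group on C2. C6-C2 and B8-O4 form, and C9-B8 breaks. C6-C7 drops to a single bond, O4-C2 drops to a single bond, and C7-C9 rises to a double bond.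

The forecaster pictured all three bond changes in one cyclic transition state. It reasoned that the two methoxy groups would temper the Lewis acidity of B8, so a real activation energy should remain. The forecaster thought the difluoroethyl group would make C2 more electrophilic and lower the barrier somewhat. It judged that the chlorine should damp the nucleophilicity of C6 and partly offset that gain. For the geometry, the forecaster expected C6-C2 to be still long, because carbon-carbon bond formation should trail oxygen-boron coordination. It expected C9-B8 to be stretched only modestly, since the allyl shift should keep pace with the other changes and not run ahead of them. The forecaster pictured B8-O4 as substantially formed and C6-C2 as partly formed. It concluded that the transition state would be central.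

Now to the calculation, and to the height of the climb. Energies are given in electronic energy at ωB97M-V/def2-TZVP//B3LYP-D3(BJ)/def2-SVP in the gas phase, unless something else is named, and a barrier is counted from the separated molecules. The computed path has a 7.2 kcal/mol barrier in electronic energy above the separated molecules at ωB97M-V/def2-TZVP//B3LYP-D3(BJ)/def2-SVP in the gas phase. The blind forecast of 16.0 kcal/mol for the barrier in electronic energy above the separated molecules at ωB97M-V/def2-TZVP//B3LYP-D3(BJ)/def2-SVP in the gas phase lies 8.8 kcal/mol over the calculated value. The whole step comes with a -46.3 kcal/mol reaction energy in electronic energy between the separate, relaxed molecules of the two sides at ωB97M-V/def2-TZVP//B3LYP-D3(BJ)/def2-SVP in the gas phase. As for its course, the path has a single stage.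

Next, the geometry at the saddle point, beginning with the new carbon-carbon bond. The optimised structure has a C6-C2 distance of 2.29 Å at the transition state. The forecast of 2.25 Å for C6-C2 is 0.04 Å shorter than the calculated value and counts as a hit. The finished bond has a C6-C2 distance of 1.54 Å at the product end of the path.

The bond that boron gives up is the next one to look at. Along the path it goes from a C9-B8 distance of 1.59 Å at the reactant end of the path to a C9-B8 distance of 1.74 Å at the transition state. The forecast of 1.75 Å for C9-B8 is 0.01 Å longer than the calculated value and counts as a hit. The new bond to oxygen stands at a B8-O4 distance of 1.59 Å, and the product has a B8-O4 distance of 1.37 Å at the product end of the path.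

Now the electrons. Charges are IAO charges and bond orders are Wiberg bond orders in the IAO basis, at B3LYP-D3(BJ)/def2-SVP. Between the two frontier pairings, the gap from the HOMO of partner B to the LUMO of partner A at B3LYP-D3(BJ)/def2-SVP, 8.0 eV, is larger than the gap from the HOMO of partner A to the LUMO of partner B at B3LYP-D3(BJ)/def2-SVP, 5.1 eV. In the calculation, partner A has taken up 0.06 e of charge at the transition state, and partner B has given up 0.06 e of charge at the transition state. The carbonyl oxygen goes from a charge of -0.39 e on O4 at the reactant end of the path to a charge of -0.32 e on O4 at the transition state. The carbonyl carbon goes from a charge of 0.28 e on C2 at the reactant end of the path to a charge of 0.22 e on C2 at the transition state.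

How far has each bond come at the top of the climb? C6-C2 has covered 28% of the way to its product bond order, and C9-B8 has covered 28% of the way to its product bond order. By comparison, B8-O4 has covered 59% of the way to its product bond order. Along the path C6-C2 and C9-B8 change together. The three forming and breaking bonds have made 39% of their change in bond order on average at the transition state, with a synchronicity of 0.73 at the transition state. The blind forecast that the transition state would be central does not hold: this is an early transition state.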